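`CC[C:7](=[O:6])/[CH:4]=[C:5](/C)[O:9][C:8](=O)c1ccc(Cl)cc1>>CC/[C:7]([O:6][C:8](=O)c1ccc(Cl)cc1)=[CH:4]/[C:5](C)=[O:9]`

`CC[C:7](=[O:6])/[CH:4]=[C:5](/C)[O:9][C:8](=O)C(F)(F)F>>CC/[C:7]([O:6][C:8](=O)C(F)(F)F)=[CH:4]/[C:5](C)=[O:9]`

Each of the two reactions drawn here, read from left to right, is a 1,5-shift of an acyl group between the two oxygens of an enol ester of a 1,3-dicarbonyl compound.

The single change between the two structures is the group on C8: a 4-chlorophenyl ring in the 4-chlorophenyl member, a trifluoromethyl group in the trifluoromethyl member. The rest of each reactant is the same six-carbon chain. An ethyl group stands on the ketone carbon C7, whose oxygen is O6. C7 is joined to the methine carbon C4, and C4 is double-bonded to C5, which bears a methyl group and the enol oxygen O9. O9 carries the acyl carbon C8, which bears a doubly bonded oxygen and the varied group. In both reactions O6-C8 forms and O9-C8 breaks, so the acyl group passes from O9 to O6. In the same step, C7-C4 rises to a double bond, C5-O9 rises to a double bond, O6-C7 drops to a single bond and C4-C5 drops to a single bond. The varied group is bound directly to C8, the atom at which one bond forms and one breaks. In the 4-chlorophenyl member the chlorine stands on the ring carbon opposite the one bound to C8; in the trifluoromethyl member three fluorines stand on the carbon bound to C8. Each product is an isomer of its reactant and again an enol ester: the ester oxygen is now O6, on the ethyl-bearing end, and the ketone carbon is C5, on the methyl-bearing end.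

One set of geometries, from B3LYP-D3(BJ)/def2-SVP, serves both levels; the zero of both barriers is the reactant at its lowest located minimum; all barriers here are electronic energies in the gas phase; a gap is called only where it is larger than 1.0 kcal/mol.

At B3LYP/def2-SVP the calculation gives 15.6 kcal/mol for the 4-chlorophenyl member and 8.6 kcal/mol for the trifluoromethyl member: the trifluoromethyl member has the lower one, by 7.0 kcal/mol.

The 4-chlorophenyl member's barrier stands at 15.4 kcal/mol and the trifluoromethyl member's at 8.7 kcal/mol at B3LYP-D3(BJ)/def2-SVP: the two lie 6.7 kcal/mol apart, and the trifluoromethyl member has the lower barrier.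

Going from B3LYP/def2-SVP to B3LYP-D3(BJ)/def2-SVP, the barrier of the 4-chlorophenyl member moves by -0.2 kcal/mol, that of the trifluoromethyl member by +0.1 kcal/mol; taken as the trifluoromethyl member's barrier less the 4-chlorophenyl member's, the gap is -7.0 kcal/mol at B3LYP/def2-SVP and -6.7 kcal/mol at B3LYP-D3(BJ)/def2-SVP, a move of 0.3 kcal/mol.

Over 311 counted pairs, made of 235 reactions of this class, by size, the median move is 0.6 kcal/mol for a barrier and 0.2 kcal/mol for a gap, and eight gaps of ten move by 1.0 kcal/mol or less; 179 of the pairs have a gap that is called at B3LYP/def2-SVP: at B3LYP-D3(BJ)/def2-SVP the order is kept in 159 of these, turned round in none and too close to call in 20; this pair is among those counted.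

Turning to a further pair of the class, the gap at B3LYP/def2-SVP stands for the gap at B3LYP-D3(BJ)/def2-SVP, give or take 1.0 kcal/mol in eight cases of ten; the barriers themselves move at least twice as far: 0.6 kcal/mol in the median against 0.2 kcal/mol; none of these numbers says how accurate either level is.

Worked on this pair: a move of 0.3 kcal/mol, within the 1.0 kcal/mol that eight of ten keep; the order of the two holds, with the trifluoromethyl member the lower at B3LYP/def2-SVP as at B3LYP-D3(BJ)/def2-SVP.

How often such an estimate holds was counted on some computed cases of the class; for further cases it may hold less often.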